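`O=[N+]([O-])[C:9](CCCC/[CH:1]=[CH:2]/[CH:7]=[CH2:3])=[CH2:4]`

A nitro group sits on C9, and C9 is also joined to the methylene end C4 by a double bond. From C9 a chain of four methylene groups runs to C1. The diene starts at C1 and continues through C2 and C7 to the methylene end C3. On the board, the whole change reads `O=[N+]([O-])[C:9](CCCC/[CH:1]=[CH:2]/[CH:7]=[CH2:3])=[CH2:4]>>O=[N+]([O-])[C@@:9]12CCCC[C@H:1]1[CH:2]=[CH:7][CH2:3][CH2:4]2`.

Two new bonds have to form: C3-C4 and C1-C9. No bond breaks. C7-C2 rises to a double bond, while C3-C7, C2-C1 and C4-C9 each drop to a single bond. The product `O=[N+]([O-])[C@:9]12[CH2:4][CH2:3][CH:7]=[CH:2][C@@H:1]1CCCC2` has two six-membered rings sharing one bond. The nitro group stays on C9, now a carbon common to both rings.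

Does the path pass through an intermediate, or do both new bonds arise in a single passage? The path runs in one stage, with a single imaginary frequency of 379i cm-1. The optimised saddle point has lengths of 2.18 Å for C3-C4 and 2.51 Å for C1-C9 at the transition state. For comparison, the product end of the path has C3-C4 at 1.53 Å at the product end of the path and C1-C9 at 1.54 Å.

The charges are IAO charges and the bond orders are of Wiberg's kind, in the IAO basis, at B3LYP-D3(BJ)/def2-SVP. Which of the two new bonds has come further? At the transition state, C3-C4 is further along than C1-C9. The saddle point has a C3-C4 bond order of 0.39 at the transition state and a C1-C9 bond order of 0.19. In terms of progress, C3-C4 has made 38% of its change in bond order, and C1-C9 has made 19% of its change in bond order.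

Where does that put the saddle point between reactant and product? On average the two forming bonds stand at 29% of their change in bond order, and this is an early transition state.

What happens to the charge on the carbon bearing the nitro group? C9 carries 0.06 e on C9 at the reactant end of the path and 0.02 e on C9 at the transition state.

Now, how high is the climb? The level is PBE0-D3(BJ)/def2-SVP//B3LYP-D3(BJ)/def2-SVP in the gas phase and the energies are given in electronic energy, unless something else is named; a barrier is counted from the minimum at the reactant end of the path. The calculation gives a barrier of 9.2 kcal/mol in electronic energy above the minimum at the reactant end of the path at PBE0-D3(BJ)/def2-SVP//B3LYP-D3(BJ)/def2-SVP in the gas phase. Where does the step end? It closes with a reaction energy in electronic energy between the minima at the two ends of the path at PBE0-D3(BJ)/def2-SVP//B3LYP-D3(BJ)/def2-SVP in the gas phase that comes to -55.3 kcal/mol. With the geometries unchanged, a better level, ωB97M-V/def2-TZVP, gives this step a barrier of 17.5 kcal/mol. For steps of this kind ωB97M-V/def2-TZVP puts the reaction energy about 6 kcal/mol higher than PBE0-D3(BJ)/def2-SVP does, which would make it about -49 kcal/mol for this step.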